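Take the two molecules as drawn and look at what sits on the reacting atoms: `[BH3-:3][NH3+:4].Cc1ccc(/[CH:6]=[N:2]/C)cc1>>[BH2:3][NH2:4].Cc1ccc([CH2:6][NH:2]C)cc1`. The step drawn here, read from left to right, is a transfer of two hydrogens from an amine borane to an imine.

Which molecule brings the two hydrogens? That is ammonia borane, `[BH3-:3][NH3+:4]`, with the boron atom B3 joined directly to the nitrogen atom N4. B3 bears three hydrogens, H3 among them, and a formal negative charge. N4 bears three hydrogens, H4 among them, and a formal positive charge. Nothing else is attached to either atom.

And what receives them? The imine `C/[N:2]=[CH:6]/c1ccc(C)cc1`. Its carbon C6 bears one hydrogen and a benzene ring, and it is doubly bonded to the nitrogen N2. N2 bears a methyl group and no hydrogen. The ring carries a second methyl group, para to the ring carbon that holds C6. So the double bond between C6 and N2 has a ring on its carbon end and a methyl group on its nitrogen end.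

Which bonds must change on the way to the right-hand side? B3-H3 breaks, and H4-N4 breaks. C6-N2 drops to a single bond.

What is new on the right? In the secondary amine `C[NH:2][CH2:6]c1ccc(C)cc1`, the new bonds are H3-C6 and H4-N2. C6 now bears two hydrogens, the ring and N2, while N2 bears the former H4, the methyl group and C6. The other product is aminoborane, `[BH2:3][NH2:4]`: B3 and N4 each bear two hydrogens, and the formal charges of the left-hand side are gone from the drawing.

Both barriers are electronic energies in the gas phase, counted from the separated molecules, on geometries from B3LYP-D3(BJ)/def2-SVP. This step's barrier is 12.8 kcal/mol at M06-2X/def2-TZVP and 14.0 kcal/mol at ωB97M-V/def2-TZVP: it moves by +1.2 kcal/mol. For that change the class's median is +1.5 kcal/mol over 44 steps computed alike; eight of ten lie between +0.8 kcal/mol and +2.1 kcal/mol; this step lies inside that span. For a next step of this class computed alike: add the class's median to the barrier at M06-2X/def2-TZVP and allow for 0.7 kcal/mol: so near the sum came to the barrier at ωB97M-V/def2-TZVP in eight of ten or more of these steps. For this step the sum is 14.3 kcal/mol and the barrier at ωB97M-V/def2-TZVP 14.0 kcal/mol: 0.3 kcal/mol apart, within the allowance.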